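`CC[C:6](/[CH:7]=[N:9]/C1CCC1)=[N+:3]=[N-:2]`

Notes to self, for when I come back to this one. The bond to make is N9-N2, and none has to break outright, going by the drawing `CC[C:6](/[CH:7]=[N:9]/C1CCC1)=[N+:3]=[N-:2]>>CC[c:6]1[cH:7][n:9](C2CCC2)[n:2][n:3]1`. As drawn, from left to right, this step is a ring closure of an alpha-diazoimine to a 1,2,3-triazole.

Reading the labels off the open form: C6 carries the ethyl group and is double-bonded to N3, N2 is the end of the diazo chain, C7 is the carbon with the hydrogen, and N9 is double-bonded to C7 and carries the cyclobutyl group. So closing N9-N2 ties the end of the diazo chain to the imine nitrogen. The product ring has five atoms: C6, C7, N9, N2 and N3. C7-C6 is a single bond in the open form and a ring bond in the product. N9-C7, C6-N3 and N3-N2 are ring bonds there too.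

The geometry search was done at B3LYP-D3(BJ)/def2-SVP: the saddle point and the minima on both sides come from there, and every other level in these notes is a single point on those geometries. How high is the barrier to this closure, and how far does the number differ from level to level? How far does the reaction energy differ? Unless the sentence names something else, read every energy as electronic energy at B3LYP-D3(BJ)/def2-SVP in the gas phase and every barrier as measured from the reactant at its lowest located minimum.

Shifts first, one level at a time. The first stop changes only the basis set. In electronic energy in the gas phase, the change from B3LYP-D3(BJ)/def2-SVP to B3LYP-D3(BJ)/def2-TZVP//B3LYP-D3(BJ)/def2-SVP moves the barrier, counted from the reactant at its lowest located minimum, by 0.7 kcal/mol: the two values count as about the same. The second stop puts a different functional on that same basis set. In electronic energy in the gas phase, the change from B3LYP-D3(BJ)/def2-SVP to M06-2X/def2-TZVP//B3LYP-D3(BJ)/def2-SVP raises the barrier, counted from the reactant at its lowest located minimum, by 3.8 kcal/mol. The third stop puts another functional on the basis set of the geometry. In electronic energy in the gas phase, the change from B3LYP-D3(BJ)/def2-SVP to ωB97X-D/def2-SVP//B3LYP-D3(BJ)/def2-SVP moves the barrier, counted from the reactant at its lowest located minimum, by 0.5 kcal/mol: the two values count as about the same. The fourth stop keeps that functional and takes the basis set of the first two stops. In electronic energy in the gas phase, the change from B3LYP-D3(BJ)/def2-SVP to ωB97X-D/def2-TZVP//B3LYP-D3(BJ)/def2-SVP raises the barrier, counted from the reactant at its lowest located minimum, by 1.5 kcal/mol.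

Now the barriers themselves, in the same order. Level after level on the same structures (the saddle point and the minima on both sides, from B3LYP-D3(BJ)/def2-SVP), the barrier in electronic energy above the reactant at its lowest located minimum in the gas phase reads 9.7 kcal/mol at B3LYP-D3(BJ)/def2-SVP, 10.4 kcal/mol at B3LYP-D3(BJ)/def2-TZVP, 13.5 kcal/mol at M06-2X/def2-TZVP, 10.2 kcal/mol at ωB97X-D/def2-SVP and 11.2 kcal/mol at ωB97X-D/def2-TZVP.

Now the reaction energies, again in that order, starting from the level of the geometry. This step has a reaction energy that comes to -22.3 kcal/mol in electronic energy between the reactant and the product, each at its lowest located minimum at B3LYP-D3(BJ)/def2-SVP in the gas phase. Next stands a reaction energy that comes to -20.0 kcal/mol in electronic energy between the reactant and the product, each at its lowest located minimum at B3LYP-D3(BJ)/def2-TZVP//B3LYP-D3(BJ)/def2-SVP in the gas phase. After that comes a reaction energy that comes to -25.3 kcal/mol in electronic energy between the reactant and the product, each at its lowest located minimum at M06-2X/def2-TZVP//B3LYP-D3(BJ)/def2-SVP in the gas phase. Then there is a reaction energy that comes to -29.3 kcal/mol in electronic energy between the reactant and the product, each at its lowest located minimum at ωB97X-D/def2-SVP//B3LYP-D3(BJ)/def2-SVP in the gas phase. The open form and the ring also stand at a reaction energy that comes to -26.9 kcal/mol in electronic energy between the reactant and the product, each at its lowest located minimum at ωB97X-D/def2-TZVP//B3LYP-D3(BJ)/def2-SVP in the gas phase.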